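What has to be known first is what is drawn: `COC(OC)c1cc[c:5](-[c:1]2[n:9][o:6][c:2](=O)[o:8]2)cc1>>COC(OC)c1cc[c:5]([N:9]=[C:1]=[O:8])cc1.O=[C:2]=[O:6]`. C1 bears the aryl ring through C5, and the dimethyl acetal group stands opposite C5 on that ring. C2 bears a carbonyl oxygen and sits between O6 and O8. N9 is bonded to O6 and to C1. The heterocycle is a five-membered ring of two carbons, two oxygens and one nitrogen.

Which bonds must change? C5-N9 forms, while C5-C1, N9-O6 and C2-O8 break. The step drawn here, read from left to right, is a loss of carbon dioxide from a dioxazolone to an isocyanate (the Lossen type).

What would such a step cost? The forecaster pictured a single motion with the aryl group crossing from carbon to nitrogen. The forecaster expected the distorted ring and stretched bonds to make that motion costly. It reasoned that the weak nitrogen-oxygen bond and the release of a very stable small molecule should drive the step. It argued that the mildly donating aryl ring should lower the barrier a little. It judged that such rings should fragment on moderate heating. The forecaster reasoned that carbon dioxide and a conjugated aryl isocyanate should lie strongly downhill of the peroxide-like ring.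

How high is the barrier, and counted from where? Energies are given in electronic energy at ωB97M-V/def2-TZVP//B3LYP-D3(BJ)/def2-SVP in the gas phase, unless something else is named, and a barrier is counted from the reactant at its lowest located minimum. The calculation gives a 44.9 kcal/mol barrier in electronic energy above the reactant at its lowest located minimum at ωB97M-V/def2-TZVP//B3LYP-D3(BJ)/def2-SVP in the gas phase. The blind forecast of 34.0 kcal/mol for the barrier in electronic energy above the reactant at its lowest located minimum at ωB97M-V/def2-TZVP//B3LYP-D3(BJ)/def2-SVP in the gas phase was 10.9 kcal/mol too low.

Does that number survive a change of method? Keeping the structures of the saddle point and of the minima on both sides as B3LYP-D3(BJ)/def2-SVP gave them, the barrier in electronic energy above the reactant at its lowest located minimum in the gas phase is 42.1 kcal/mol at B3LYP-D3(BJ)/def2-SVP, 40.9 kcal/mol at B3LYP-D3(BJ)/6-31G(d), 49.3 kcal/mol at ωB97X-D/def2-SVP and 44.9 kcal/mol at ωB97M-V/def2-TZVP. How far does each change move it from the method that made the structures? With the smaller basis, in electronic energy in the gas phase, the change from B3LYP-D3(BJ)/def2-SVP to B3LYP-D3(BJ)/6-31G(d)//B3LYP-D3(BJ)/def2-SVP lowers the barrier, counted from the reactant at its lowest located minimum, by 1.1 kcal/mol. With the other functional, in electronic energy in the gas phase, the change from B3LYP-D3(BJ)/def2-SVP to ωB97X-D/def2-SVP//B3LYP-D3(BJ)/def2-SVP raises the barrier, counted from the reactant at its lowest located minimum, by 7.3 kcal/mol.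

And what of a surrounding medium? Acetonitrile comes first: going from the gas phase to a conductor-like polarizable continuum model of acetonitrile at B3LYP-D3(BJ)/def2-SVP, in electronic energy, moves the barrier, counted from the reactant at its lowest located minimum, by 0.8 kcal/mol, which counts as about the same. A second treatment of acetonitrile follows: going from the gas phase to the SMD (solvation model based on density) continuum model of acetonitrile at B3LYP-D3(BJ)/def2-SVP, in electronic energy, moves the barrier, counted from the reactant at its lowest located minimum, by 1.0 kcal/mol, which counts as about the same. Toluene comes next: going from the gas phase to a conductor-like polarizable continuum model of toluene at B3LYP-D3(BJ)/def2-SVP, in electronic energy, moves the barrier, counted from the reactant at its lowest located minimum, by 0.4 kcal/mol, which counts as about the same. Its second treatment remains: going from the gas phase to the SMD (solvation model based on density) continuum model of toluene at B3LYP-D3(BJ)/def2-SVP, in electronic energy, moves the barrier, counted from the reactant at its lowest located minimum, by 0.4 kcal/mol, which counts as about the same.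

Where does the step lead? The path shows a reaction energy of -40.6 kcal/mol in electronic energy between the minima at the two ends of the path at ωB97M-V/def2-TZVP//B3LYP-D3(BJ)/def2-SVP in the gas phase. It also shows a reaction energy of -45.6 kcal/mol in electronic energy between the minima at the two ends of the path at B3LYP-D3(BJ)/def2-SVP in the gas phase. The step has a reaction energy of -37.8 kcal/mol in electronic energy between the separate, relaxed molecules of the two sides at ωB97M-V/def2-TZVP//B3LYP-D3(BJ)/def2-SVP in the gas phase. The blind forecast of -48.0 kcal/mol for the reaction energy in electronic energy between the separate, relaxed molecules of the two sides at ωB97M-V/def2-TZVP//B3LYP-D3(BJ)/def2-SVP in the gas phase was 10.2 kcal/mol too low.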